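A: The forecaster had the structures, the labels and the list of bonds that change, along with the level and the medium. It had no number from the calculation, neither an energy nor a distance. The step as drawn is `CC[C@@:4]1(c2ccccc2Cl)[CH2:1][C:3](=O)[O:7]1>>CC[C:4](c1ccccc1Cl)=[CH2:1].O=[C:3]=[O:7]`.

B: Which class is that?

A: As drawn, from left to right, this step is a loss of carbon dioxide from a beta-lactone ([2+2] cycloreversion to an alkene).

B: What does the drawing itself offer?

A: The reactant holds a four-membered ring. Its members are C4, C1, C3 and O7. C3 carries the carbonyl oxygen, C1 is a methylene carbon, and C4 bears an ethyl group and a chlorinated phenyl ring. C1-C3 and C4-O7 break. C1-C4 rises to a double bond, and O7-C3 rises to a double bond in the carbon dioxide.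

B: What did the forecaster make of the groups on C4?

A: The forecaster reasoned that stretching C4-O7 would put partial positive charge on C4. It argued that the aryl ring and the alkyl group would stabilize that charge.

B: And the other breaking bond?

A: It expected C1-C3 to lengthen less at the saddle point, since the methylene carbon C1 would support no charge. The forecaster reasoned that C3 would reach its linear geometry only as that bond gave way.

B: Where did that lead it?

A: The forecaster reasoned that such a carbon at C4 would lower the cost of opening the ring. It guessed one figure for the barrier. It guessed a length for each breaking bond, with C4-O7 the longer of the two. It judged that the transition state would be central, like neither the reactant nor the product.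

B: Then over to the calculation. Start with the energies.

A: Unless something else is named, an energy here is an electronic energy at PBE0-D3(BJ)/def2-TZVP on geometries from B3LYP-D3(BJ)/def2-SVP in the gas phase, and a barrier is counted from the minimum at the reactant end of the path.

B: What separates the two ends of the path?

A: The calculation arrives at a -7.9 kcal/mol reaction energy in electronic energy between the minima at the two ends of the path at PBE0-D3(BJ)/def2-TZVP//B3LYP-D3(BJ)/def2-SVP in the gas phase.

B: And the climb out of the ring?

A: Opening it costs a barrier in electronic energy above the minimum at the reactant end of the path at PBE0-D3(BJ)/def2-TZVP//B3LYP-D3(BJ)/def2-SVP in the gas phase that comes to 35.7 kcal/mol. The blind forecast of 36.0 kcal/mol for the barrier in electronic energy above the minimum at the reactant end of the path at PBE0-D3(BJ)/def2-TZVP//B3LYP-D3(BJ)/def2-SVP in the gas phase came out 0.3 kcal/mol too high, which counts as a hit.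

B: Now the distances. Begin with the carbon-carbon bond.

A: The computed path starts from a C1-C3 distance of 1.52 Å at the reactant end of the path and reaches a C1-C3 distance of 1.73 Å at the transition state. The forecast of 1.95 Å for C1-C3 came out 0.22 Å too long.

B: And the carbon-oxygen bond?

A: Here the path runs from a C4-O7 distance of 1.48 Å at the reactant end of the path to a C4-O7 distance of 2.24 Å at the transition state. The forecast of 2.15 Å for C4-O7 came out 0.09 Å too short, which counts as a hit.

B: That leaves the look of the transition state. How far have the four bonds come?

A: Bond orders are Wiberg bond orders in the IAO basis and charges are IAO charges, at B3LYP-D3(BJ)/def2-SVP. The optimised structure has a C1-C3 bond order of 0.62 at the transition state beside a C4-O7 bond order of 0.16. The other two bonds come in with a C1-C4 bond order of 1.22 and an O7-C3 bond order of 1.47.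

B: What motion carries the molecule across the saddle?

A: The structure has a single imaginary frequency of 705i cm-1. Of the stretching of the two breaking bonds in the imaginary mode, C1-C3 makes up 68%.

B: And as shares of the full change in bond order?

A: C1-C3 stands at 34% of its change in bond order at the transition state, and C4-O7 stands at 82% of its change in bond order.

B: Over both breaking bonds?

A: On average the two breaking bonds stand at 58% of their change in bond order. The blind forecast that the transition state would be central holds: the saddle point is central.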